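`C[S:4]CC1CC1.C[CH2:7][Cl:1]`

I start at the sulfur. S4 carries a methyl group and a cyclopropylmethyl group. That second group ends in a three-membered ring. Now the other partner. C7 is a methylene carbon with a methyl group on one side and chlorine Cl1 on the other.

I write the step down as drawn: `C[S:4]CC1CC1.C[CH2:7][Cl:1]>>C[S@+:4](CC1CC1)[CH2:7]C.[Cl-:1]`.

The bond S4-C7 forms and the bond C7-Cl1 breaks. Two neutral molecules go in. A cation and a chloride anion come out.

As drawn, from left to right, this step is a bimolecular alkylation of a sulfide by an alkyl halide to a sulfonium salt.

What should the structures alone lead me to? The forecaster reasoned that sulfur would attack C7 from the side opposite Cl1. It thought the cyclopropylmethyl group would act as an ordinary primary alkyl group. The forecaster judged sulfur a moderate nucleophile and chloride a reasonable leaving group. It reasoned that breaking C7-Cl1 would carry much of the barrier. The forecaster expected the transition state to lie above the separated molecules. It also expected the two ions to lie above the neutral reactants in electronic energy. It reasoned that the continuum would recover most of the cost of separating the charges but not all of it.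

Now I need a height, so I fix my convention. Energies are given in electronic energy at ωB97M-V/def2-TZVP//B3LYP-D3(BJ)/ma-def2-SVP (with p functions on hydrogen) in a conductor-like polarizable continuum model of acetonitrile, unless something else is named, and a barrier is counted from the separated molecules; the geometries were optimised in that medium too.

I begin with the bare electronic energy, and the calculation finds a barrier in electronic energy above the separated molecules at ωB97M-V/def2-TZVP//B3LYP-D3(BJ)/ma-def2-SVP (with p functions on hydrogen) in a conductor-like polarizable continuum model of acetonitrile that comes to 22.0 kcal/mol. On the height of this saddle point, the blind forecast of 28.0 kcal/mol for the barrier in electronic energy above the separated molecules at ωB97M-V/def2-TZVP//B3LYP-D3(BJ)/ma-def2-SVP (with p functions on hydrogen) in a conductor-like polarizable continuum model of acetonitrile came out 6.0 kcal/mol too high.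

I keep the separated molecules as my zero and change the kind of energy, one term at a time. Zero-point energy is the next term, and this step has a barrier in electronic energy with zero-point energy above the separated molecules at ωB97M-V/def2-TZVP//B3LYP-D3(BJ)/ma-def2-SVP (with p functions on hydrogen) in a conductor-like polarizable continuum model of acetonitrile that comes to 21.8 kcal/mol.

The enthalpy of activation is the heat taken up at constant pressure in going from the reactants to the transition state. For this step I write down a barrier in enthalpy above the separated molecules at ωB97M-V/def2-TZVP//B3LYP-D3(BJ)/ma-def2-SVP (with p functions on hydrogen) in a conductor-like polarizable continuum model of acetonitrile that comes to 22.2 kcal/mol.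

Free energy is the next kind, and I take the harmonic treatment to begin with. That gives a barrier in free energy (harmonic, 1 atm) above the separated molecules at ωB97M-V/def2-TZVP//B3LYP-D3(BJ)/ma-def2-SVP (with p functions on hydrogen) in a conductor-like polarizable continuum model of acetonitrile that comes to 31.7 kcal/mol. Changing the standard state gives a barrier in free energy (harmonic, 1 M) above the separated molecules at ωB97M-V/def2-TZVP//B3LYP-D3(BJ)/ma-def2-SVP (with p functions on hydrogen) in a conductor-like polarizable continuum model of acetonitrile that comes to 29.8 kcal/mol.

The low modes are my remaining choice. Treating them this way, the calculation arrives at a barrier in free energy (low modes after Grimme, 1 atm) above the separated molecules at ωB97M-V/def2-TZVP//B3LYP-D3(BJ)/ma-def2-SVP (with p functions on hydrogen) in a conductor-like polarizable continuum model of acetonitrile that comes to 33.2 kcal/mol. At the other standard state the same treatment leaves a barrier in free energy (low modes after Grimme, 1 M) above the separated molecules at ωB97M-V/def2-TZVP//B3LYP-D3(BJ)/ma-def2-SVP (with p functions on hydrogen) in a conductor-like polarizable continuum model of acetonitrile that comes to 31.3 kcal/mol.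

Now I move the zero itself. The two partners can settle into a complex, and the count can start there. The same saddle point then has a barrier in electronic energy above the complex of the two partners at ωB97M-V/def2-TZVP//B3LYP-D3(BJ)/ma-def2-SVP (with p functions on hydrogen) in a conductor-like polarizable continuum model of acetonitrile that comes to 24.2 kcal/mol. In free energy the step shows a barrier in free energy (low modes after Grimme, 1 atm) above the complex of the two partners at ωB97M-V/def2-TZVP//B3LYP-D3(BJ)/ma-def2-SVP (with p functions on hydrogen) in a conductor-like polarizable continuum model of acetonitrile that comes to 24.3 kcal/mol.

So I have two zeros for one saddle point. I want the distance between them.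

Counted from the complex of the two partners the barrier in electronic energy at B3LYP-D3(BJ)/ma-def2-SVP (with p functions on hydrogen) in a conductor-like polarizable continuum model of acetonitrile is 2.9 kcal/mol higher than counted from the separated molecules. One caution: in a basis of this size each partner borrows the other's basis functions once the two are close, which lowers the complex and the transition state by a few kcal/mol against the separated molecules (basis-set superposition).

Where does the step lead? I take the ends of the path.

The step shows a reaction energy in electronic energy between the minima at the two ends of the path at B3LYP-D3(BJ)/ma-def2-SVP (with p functions on hydrogen) in a conductor-like polarizable continuum model of acetonitrile that comes to -10.7 kcal/mol.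

The calculation finds a reaction energy in electronic energy between the minima at the two ends of the path at ωB97M-V/def2-TZVP//B3LYP-D3(BJ)/ma-def2-SVP (with p functions on hydrogen) in a conductor-like polarizable continuum model of acetonitrile that comes to -7.1 kcal/mol.

I note a reaction energy in electronic energy between the separate, relaxed molecules of the two sides at ωB97M-V/def2-TZVP//B3LYP-D3(BJ)/ma-def2-SVP (with p functions on hydrogen) in a conductor-like polarizable continuum model of acetonitrile that comes to -1.9 kcal/mol.

The blind forecast of 8.0 kcal/mol for the reaction energy in electronic energy between the separate, relaxed molecules of the two sides at ωB97M-V/def2-TZVP//B3LYP-D3(BJ)/ma-def2-SVP (with p functions on hydrogen) in a conductor-like polarizable continuum model of acetonitrile came out 9.9 kcal/mol too high.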